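Which groups sit on or next to the reacting atoms in `COC(OC)/[CH:7]=[CH:9]/[C:4](C)=[N+:8]=[N-:1]>>COC(OC)[C@@H:7]1[CH:9]=[C:4](C)[N:8]=[N:1]1`?

As drawn, from left to right, this step is a 1,5-electrocyclisation of a vinyldiazo compound to a 3H-pyrazole.

In the reactant, C7 carries one hydrogen and a dimethoxymethyl group, and C9 carries one hydrogen. C4 carries a methyl group and the diazo unit, with the formal positive charge on N8 and the formal negative charge on N1.

How are these atoms linked? C7 and C9 are joined by a double bond, C9 and C4 by a single bond, and C4 and N8 by a double bond. The five atoms from C7 to N1 form an open chain.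

Which bonds change? C7-N1 forms and joins the two ends of the chain. C7-C9 drops to a single bond, C9-C4 rises to a double bond, and C4-N8 drops to a single bond.

What is new in the product? `COC(OC)[C@@H:7]1[CH:9]=[C:4](C)[N:8]=[N:1]1` is a five-membered ring with two adjacent nitrogen atoms and no formal charges. C7 now has four single bonds, to its hydrogen, the dimethoxymethyl carbon, C9 and N1, and it is a stereocentre.

On geometries from B3LYP-D3(BJ)/def2-SVP throughout: electronic energies in the gas phase, with barriers from the reactant at its lowest located minimum. This step's barrier is 24.6 kcal/mol at B3LYP/def2-SVP and 23.5 kcal/mol at B3LYP-D3(BJ)/def2-SVP: it moves by -1.1 kcal/mol. In its class 99 steps are computed alike, median move -0.3 kcal/mol; eight of ten are found in the span from -0.7 kcal/mol to 0.0 kcal/mol: this step lies under the lower end of that span. In the median the class hardly moves, by -0.3 kcal/mol: what matters is the allowance; on a next step computed alike the B3LYP/def2-SVP barrier and the class's median together estimate the barrier that B3LYP-D3(BJ)/def2-SVP would give, allowance 0.4 kcal/mol: in the class itself that held for eight of ten or more of the steps. If nothing is added, this step's barrier at B3LYP/def2-SVP is 1.1 kcal/mol off the one at B3LYP-D3(BJ)/def2-SVP; the sum with the median, 24.3 kcal/mol, is 0.8 kcal/mol off, outside the allowance. This step does not belong to the 99 steps counted.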